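Look at the drawing with me: `CC(C)[C:8]#[N+:6][O-:7].COC[C:4]#[CH:1]>>COC[c:4]1[c:8](C(C)C)[n:6][o:7][cH:1]1`. You see an isopropyl group on C8, the carbon of the nitrile oxide, which is bonded through N6 to O7. On the alkyne, C1 is the terminal carbon with its hydrogen, and C4 carries the substituent, here a methoxymethyl group. Two bonds must form, C8-C4 and O7-C1. The drawn product is a five-membered ring, an isoxazole, with the isopropyl group and the substituent on adjacent ring carbons.

What is changed? Only the group on C4. The other member has the alkyne `[CH:1]#[C:4]C`, with a methyl group in that place. The change sits directly on an atom that takes on a new bond, and in the methoxymethyl group the ether oxygen stands one methylene away from C4.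

What would you expect from the structures alone? The forecaster reasoned that a methyl group would be a weak donor toward the alkyne. It expected the ether oxygen to drain a little electron density from the triple bond by its inductive pull. That should lower the acceptor orbital of the alkyne and tighten the match with the dipole. It thought that a weak contact of the ether oxygen could add a small stabilizing touch. The forecaster concluded that the methoxymethyl member would have the slightly lower barrier.

The setting, unless another is named: electronic energy, ωB97M-V/def2-TZVP//B3LYP-D3(BJ)/def2-SVP, the gas phase, with a barrier measured from the separated molecules. Take the direction of the effect: the blind forecast that the methoxymethyl member would have the lower barrier holds: the barrier in electronic energy above the separated molecules at ωB97M-V/def2-TZVP//B3LYP-D3(BJ)/def2-SVP in the gas phase for the methoxymethyl member, 13.0 kcal/mol, is lower than that for the methyl member, 17.1 kcal/mol. Between the two members, the barrier in electronic energy above the separated molecules at ωB97M-V/def2-TZVP//B3LYP-D3(BJ)/def2-SVP in the gas phase of the methoxymethyl member lies 4.1 kcal/mol below that of the methyl member. The blind forecast of 0.9 kcal/mol for the gap by which the methoxymethyl member would lie below the other, both barriers taken in electronic energy above the separated molecules at ωB97M-V/def2-TZVP//B3LYP-D3(BJ)/def2-SVP in the gas phase, came out 3.2 kcal/mol too small.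

Now to the transition states. The group stands on C4, and C8-C4 forms there. The other new bond is O7-C1, at the far end of the dipole. What distances do you find for the pair? The optimised structures have 2.25 Å for C8-C4 and 2.29 Å for O7-C1 at the transition state of the methyl member, beside 2.25 Å for C8-C4 and 2.26 Å for O7-C1 at the transition state of the methoxymethyl member.

How evenly do the two new bonds come in? Bond orders are Wiberg bond orders in the IAO basis, at B3LYP-D3(BJ)/def2-SVP. C8-C4 and O7-C1 are about equally far along at the transition state of the methyl member, and C8-C4 and O7-C1 are about equally far along at the transition state of the methoxymethyl member. The two members are about the same in the C8-C4 distance, the mean share of their change in bond order that the two forming bonds have made and the synchronicity, all at the transition state. And where on the path does the saddle point stand? The transition state is early in both members.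

Where does the step end? The reaction energy in electronic energy between the separate, relaxed molecules of the two sides at ωB97M-V/def2-TZVP//B3LYP-D3(BJ)/def2-SVP in the gas phase for the methoxymethyl member, -84.4 kcal/mol, is lower than that for the methyl member, -81.2 kcal/mol.

How far does the effect hang on the level of theory? The barrier in electronic energy above the separated molecules at B3LYP-D3(BJ)/def2-SVP in the gas phase for the methyl member, 12.7 kcal/mol, is higher than that for the methoxymethyl member, 7.9 kcal/mol.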